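Which groups sit on the reacting atoms in `Cc1cccc([C:1]#[N+:6][S-:3])c1.CO[CH:8]=[CH2:7]>>CO[C@H:8]1[C:1](c2cccc(C)c2)=[N:6][S:3][CH2:7]1`? In the left-hand molecule, C1 carries a phenyl ring whose methyl group stands meta to the link with C1. C1 is triply bonded to N6, which bears a formal plus charge. S3 is bonded to N6 alone, bears a formal minus charge and carries no substituent. The atoms C1, N6 and S3 make an unbranched chain, with the phenyl ring at one end and a bare sulfur at the other.

What does the other molecule bring? In `[CH2:7]=[CH:8]OC`, C8 carries a methoxy group and one hydrogen, and C7 is a methylene end. A double bond joins these two carbons, and the methoxy group is the only substituent on them.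

Which ends meet? The carbon with the methoxy group goes to the carbon with the phenyl ring: C1-C8 forms. The methylene end goes to the sulfur: S3-C7 forms in the same step. C1-N6 drops to a double bond, and C8-C7 drops to a single bond.

What stands at the end of the step? The product `CO[C@@H:8]1[CH2:7][S:3][N:6]=[C:1]1c1cccc(C)c1` is a five-membered ring of three carbons, one nitrogen and one sulfur. Walking round it from C8, one meets C1, N6, S3 and C7, and then C8 again. The phenyl ring stays on C1, and the methoxy group stays on C8, which is now a stereocentre as drawn. C7 is a ring methylene between S3 and C8, and the formal charges of the chain are gone.

How high is the barrier of this step?

Energies are electronic, at B3LYP-D3(BJ)/def2-SVP; the barrier is counted from the complex of the two partners; each number in a solvent rests on single points at the gas-phase geometries and is set against the gas phase; 0.5 kcal/mol or less counts as about the same. The calculation gives this step a barrier of 17.2 kcal/mol in the gas phase.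

The conductor-like model raises the barrier by 1.2 kcal/mol in acetonitrile and raises it by 0.6 kcal/mol in toluene. SMD raises the barrier by 1.2 kcal/mol in acetonitrile and raises it by 0.8 kcal/mol in toluene. For each solvent the two continuum models, the conductor-like one and SMD, give barriers within 0.5 kcal/mol of each other.

The charges are IAO charges. The labelled atoms are C1, N6 and S3 of the chain and C8 and C7 of the double bond; at them C1-C8 and S3-C7 form, C1-N6 drops to a double bond and C8-C7 drops to a single bond. The labelled atoms bear about as much charge, whatever its sign, at the transition state as at the reactant end of the path. Take 100 steps computed alike whose labelled atoms bear about as much charge, signs aside, at the transition state: acetonitrile in the conductor-like model lowers the barrier in 46 of them, leaves it about the same in 36 and raises it in 18; this step is among the 18 with the higher barrier; in SMD acetonitrile raises this step's barrier.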